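This case can be opened from the drawings alone. One partner is `C=CC[N+:6](=[CH2:9])[O-:1]`. N6 bears a formal positive charge, an allyl group and a double bond to C9, while O1, with a formal negative charge, is singly bonded to N6. C9 is a methylene end, with two hydrogens and no further group. The allyl group is attached at N6, one bond away from both C9 and O1, and its own double bond is drawn unchanged in both products. The other partner is `N#C/[CH:8]=[CH:7]/C#N`. C7 and C8 are joined by a double bond, each carries one hydrogen and one cyano group, and the two cyano groups are drawn trans across that bond.

Path 2 is drawn as `C=CC[N+:6](=[CH2:9])[O-:1].N#C/[CH:8]=[CH:7]/C#N>>C=CC[N:6]1[CH2:9][C@H:8](C#N)[C@@H:7](C#N)[O:1]1`. Path 1 starts from the same two molecules and ends in `C=CC[N:6]1[CH2:9][C@@H:8](C#N)[C@H:7](C#N)[O:1]1`. Two bonds form on each path: C9-C8 joins the methylene end to one cyano-bearing carbon, and O1-C7 joins the oxygen to the other. C9-N6 drops to a single bond, and C8-C7 drops to a single bond. The product contains a ring of five atoms, made up of N6, C9, C8, C7 and O1, with the allyl group still on N6 and a cyano group still on each of C7 and C8. The bonds are thus identical on the two paths. The configuration drawn at C7 and C8 is inverted in one product relative to the other, so the products are mirror images, and the two paths are one and the same reaction, which gives both enantiomers. Any gap between the numbers of the two paths comes only from the shapes of the structures computed, not from the hand drawn. N6 carries no drawn configuration in either product.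

The forecaster reasoned that this drawn configuration would be the only difference between the paths. The forecaster thought that the ring nitrogen would be no fixed stereocentre, and that nothing in either reactant would be chiral. It reasoned that the two transition states would therefore be mirror images of each other, and that mirror images would have identical electronic energies. The forecaster expected that any computed difference would come from an incidental conformation of the allyl arm or a slightly different optimisation endpoint. The forecaster judged that the two barriers would be the same, with a negligible gap.

Energies are given in electronic energy at ωB97M-V/def2-TZVP//B3LYP-D3(BJ)/def2-SVP in the gas phase and a barrier is counted from the separated molecules, unless something else is named. On the heights of the two barriers, the blind forecast that the two barriers would come out about the same does not hold for the structures computed: the barrier in electronic energy above the separated molecules at ωB97M-V/def2-TZVP//B3LYP-D3(BJ)/def2-SVP in the gas phase on path 2, 4.6 kcal/mol, is higher than that on path 1, 3.1 kcal/mol. Mirror images do have identical energies, but the two saddle points computed differ in shape and are not mirror images of each other. The blind forecast of 0.2 kcal/mol for the gap between the two barriers in electronic energy above the separated molecules at ωB97M-V/def2-TZVP//B3LYP-D3(BJ)/def2-SVP in the gas phase came out 1.3 kcal/mol too small.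

The geometry of the two saddle points comes next. On both paths the reacting atoms form a ring of five atoms at the transition state. One optimised structure has C9-C8 at 2.09 Å and O1-C7 at 2.03 Å at the transition state of path 1, and the other has C9-C8 at 2.13 Å and O1-C7 at 2.01 Å at the transition state of path 2.

Set side by side, the barrier in electronic energy above the separated molecules at ωB97M-V/def2-TZVP//B3LYP-D3(BJ)/def2-SVP in the gas phase of path 2 lies 1.5 kcal/mol above that of path 1. Path 1 has a lower saddle point than path 2, of the structures computed, but this favours neither enantiomer of the product.

What, then, sets the two saddle points apart? For the forming carbon-carbon contact, C9-C8 at the transition state of path 1, 2.09 Å, is shorter than that bond at the transition state of path 2, 2.13 Å. The next question is how far each bond has come at these structures. Bond orders are Wiberg bond orders in the IAO basis, at B3LYP-D3(BJ)/def2-SVP. The two paths are about the same in the O1-C7 distance, the share of its change in bond order that C9-C8 has made and the share of its change in bond order that O1-C7 has made, all at the transition state. Placed along the path as a whole, the transition state is central in both paths.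

The product end of the two paths is a separate question from the saddle points, and it concerns the two ring products drawn above. At that end, the reaction energy in electronic energy between the separate, relaxed molecules of the two sides at ωB97M-V/def2-TZVP//B3LYP-D3(BJ)/def2-SVP in the gas phase on path 1, -32.5 kcal/mol, and that on path 2, -32.5 kcal/mol, are about the same. The geometry optimisations carry barriers of their own: the barrier in electronic energy above the separated molecules at B3LYP-D3(BJ)/def2-SVP in the gas phase on path 1, -1.5 kcal/mol, is lower than that on path 2, 0.4 kcal/mol.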